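How high a price does a carbon radical on a ring pay to bond to acrylonitrile? The step as drawn is `COc1ccccc1-c1ccc(C(=O)N2[C@@H](C(C)(C)C)OC[CH:6]2)cc1.N#C[CH:7]=[CH2:9]>>COc1ccccc1-c1ccc(C(=O)N2[C@@H](C(C)(C)C)OC[C@@H:6]2[CH2:9][CH:7]C#N)cc1`. The step is an attack of a carbon radical on an alkene that bears an acceptor group.

Start with the substrate. It carries a five-membered ring made of one nitrogen, one oxygen and three carbons. The radical centre C6 sits next to the ring nitrogen, and that nitrogen is part of an amide. The amide carbonyl is joined to a benzene ring, which bears a second benzene ring with a methoxy group. The other ring neighbour of C6 is a methylene group, and that methylene is bonded to the ring oxygen. A tert-butyl group stands on the ring carbon between nitrogen and oxygen.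

On the acrylonitrile, C9 is the bare methylene end and C7 carries the cyano group. The new bond is C6-C9, and C9-C7 turns into a single bond. In the product the radical centre is C7, right beside the cyano group, and C6 is drawn as a second stereocentre of the ring.

Two practical questions come next. How far apart are C6 and C9 at the saddle, and how much has the alkene bond changed there? The transition state has C6-C9 measuring 2.25 Å at the saddle point and C9-C7 at 1.36 Å in the transition structure. For comparison, the acrylonitrile partner has C9-C7 at 1.33 Å at the start of the path. The product has C6-C9 at 1.55 Å at the path's end and C9-C7 at 1.49 Å at the product end.

So what does it cost to reach that transition state, and where does the step finish? For the energies, numbers mean gas-phase electronic energy, measured from the two partners' complex. Both geometries and energies are those of a neural network potential named OrbMol v2. The calculation shows a barrier of 5.0 kcal/mol. The step closes with a reaction energy that comes to -21.5 kcal/mol between the minima at either end. The start is one located arrangement of the partners, in one conformer, which need not be the lowest. The potential stands in for ωB97M-V/def2-TZVPD.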